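On seeing `c1[nH]ccc2-c1nc(-c1[c:7]([O-:6])c([nH]n1)-c1ccccc1)n2.[CH3:2][Br:5]>>n1c(nc2-c1cc[nH]c2)-c1n[nH]c(-c2ccccc2)[c:7]1[O:6][CH3:2].[Br-:5]`, the forecaster thought of an attack by O6 at C2 from the rear, with bromide leaving along the same axis. The change drawn is a substitution of halide by an aryloxide. As drawn, O6-C2 forms and C2-Br5 breaks. O6 is bonded to C7 of a five-membered ring with two adjacent nitrogens. One ring neighbour of C7 bears a phenyl group, and the other bears a fused bicycle of a five-membered and a six-membered ring. The formal negative charge stands on O6 among the reactants and on bromide among the products.

The forecaster judged the methyl carbon open to attack and bromide a good leaving group, and it reasoned that both features should ease the step. The forecaster reasoned that the oxygen was no localized oxide. The forecaster argued that its charge could spread through the five-membered ring into the fused bicycle, and it thought that bicycle strongly able to accept charge. The oxygen should therefore be less basic than in a simple phenoxide. The anion would have to give up this spreading of charge to commit it to the new bond. The forecaster concluded that the barrier should exceed that of an ordinary aryl oxide. The forecaster pictured a tight transition state with a planar methyl group. A weak and stabilized nucleophile should place it somewhat late, with O6-C2 drawn in and C2-Br5 stretched well beyond its ordinary length.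

A neural network potential named OrbMol v2 provided both geometries and energies. Gas-phase free energy (298 K and 1 atm, low modes after Grimme) is meant, counted from the complex of both partners, save where noted. How high is the step? The calculation yields a barrier that comes to 13.0 kcal/mol. The blind forecast of 18.0 kcal/mol for the barrier lies 5.0 kcal/mol over the calculated value. A single initial conformer stands behind the barrier.

Now the geometry. Wiberg bond orders and charges are those of GFN2-xTB. The optimised structure has an angle O6-C2-Br5 of 176° at the transition state. On the side of the oxygen, the saddle point shows an O6-C2 length of 2.08 Å in the transition state. The forecast of 2.00 Å for O6-C2 is 0.08 Å shorter than the calculated value. Beside it stands O6-C2 at 1.43 Å at the product end of the path. In bond orders, the saddle point has a bond order of 0.32 for O6-C2 in the transition state, with a bond order of 1.30 for O6-C7. The substrate has given up charge at the saddle point, and the bromomethane has taken up charge at the saddle point.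

The leaving side remains. Its computed bond shows a bond order of 0.58 for C2-Br5 in the transition structure. The methyl-bromine distance stands at C2-Br5 at 1.97 Å in the path's first minimum, and the saddle point has a C2-Br5 distance of 2.35 Å in the transition structure. The forecast of 2.37 Å for C2-Br5 is 0.02 Å longer than the calculated value. By these bond orders and lengths, the transition state lies earlier than the somewhat late one that the forecaster pictured. The potential imitates ωB97M-V with def2-TZVPD.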